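`COC(=O)[C:2]1=[CH:4][C@@H:7]2[C:9](=O)[O:10][C@H:1]1[CH:11]=[C:5]2c1ncco1`

The methyl ester group sits on C2, which carries a double bond to C4, and the oxazole ring sits on C5, which carries a double bond to C11. C1 and C7 are the two bridgeheads: C7 is bonded to the lactone carbonyl carbon C9, C1 to the lactone oxygen O10, and C9 and O10 are bonded to each other. The six-membered carbon ring runs through C1, C2, C4, C7, C5 and C11. Written out, the step is `COC(=O)[C:2]1=[CH:4][C@@H:7]2[C:9](=O)[O:10][C@H:1]1[CH:11]=[C:5]2c1ncco1>>COC(=O)[c:2]1[cH:4][cH:7][c:5](-c2ncco2)[cH:11][cH:1]1.O=[C:9]=[O:10]`. As drawn, from left to right, this step is a retro-Diels-Alder loss of carbon dioxide from the bicyclic adduct of a 2-pyrone and an alkyne. C7-C9 and C1-O10 break, the bridge leaves as carbon dioxide, and the carbon ring ends as the benzene ring of the product.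

The ester group and the oxazole ring should conjugate with the forming benzene ring and lower the transition state a little. The forecaster reasoned that the carbonyl on C9 was already close to a carbon dioxide fragment. The forecaster judged that the bridge was well set up to leave. For the overall step, the new benzene ring and the stable linear carbon dioxide molecule should outweigh the two lost sigma bonds.

Barriers are counted from the reactant at its lowest located minimum; unless something else is named they are given in electronic energy, in the gas phase, at ωB97M-V/def2-TZVP//B3LYP-D3(BJ)/def2-SVP. The calculation gives a barrier of 20.3 kcal/mol in electronic energy above the reactant at its lowest located minimum at ωB97M-V/def2-TZVP//B3LYP-D3(BJ)/def2-SVP in the gas phase. The blind forecast of 27.0 kcal/mol for the barrier in electronic energy above the reactant at its lowest located minimum at ωB97M-V/def2-TZVP//B3LYP-D3(BJ)/def2-SVP in the gas phase was 6.7 kcal/mol too high. The path has a starting point of its own, for which the calculation reports a barrier of 18.5 kcal/mol in electronic energy above the minimum at the reactant end of the path at ωB97M-V/def2-TZVP//B3LYP-D3(BJ)/def2-SVP in the gas phase.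

The level of theory comes next, and keeping the structures of the saddle point and of the minima on both sides as B3LYP-D3(BJ)/def2-SVP gave them, the barrier in electronic energy above the reactant at its lowest located minimum in the gas phase is 15.3 kcal/mol at B3LYP-D3(BJ)/def2-SVP, 14.6 kcal/mol at B3LYP-D3(BJ)/6-31G(d), 21.5 kcal/mol at M06-2X/6-31G(d), 19.0 kcal/mol at PBE0-D3(BJ)/def2-SVP and 20.3 kcal/mol at ωB97M-V/def2-TZVP. Set against the level of the geometries, in electronic energy in the gas phase, the change from B3LYP-D3(BJ)/def2-SVP to B3LYP-D3(BJ)/6-31G(d)//B3LYP-D3(BJ)/def2-SVP moves the barrier, counted from the reactant at its lowest located minimum, by 0.7 kcal/mol, which counts as about the same. In the same comparison, in electronic energy in the gas phase, the change from B3LYP-D3(BJ)/def2-SVP to M06-2X/6-31G(d)//B3LYP-D3(BJ)/def2-SVP raises the barrier, counted from the reactant at its lowest located minimum, by 6.2 kcal/mol. Beside these, in electronic energy in the gas phase, the change from B3LYP-D3(BJ)/def2-SVP to PBE0-D3(BJ)/def2-SVP//B3LYP-D3(BJ)/def2-SVP raises the barrier, counted from the reactant at its lowest located minimum, by 3.7 kcal/mol.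

Solvent comes last. For acetonitrile, going from the gas phase to a conductor-like polarizable continuum model of acetonitrile at B3LYP-D3(BJ)/def2-SVP, in electronic energy, moves the barrier, counted from the reactant at its lowest located minimum, by 0.8 kcal/mol, which counts as about the same. Going from the gas phase to the SMD (solvation model based on density) continuum model of acetonitrile at B3LYP-D3(BJ)/def2-SVP, in electronic energy, moves the barrier, counted from the reactant at its lowest located minimum, by 0.5 kcal/mol, which counts as about the same. For toluene, going from the gas phase to a conductor-like polarizable continuum model of toluene at B3LYP-D3(BJ)/def2-SVP, in electronic energy, moves the barrier, counted from the reactant at its lowest located minimum, by 0.4 kcal/mol, which counts as about the same. Going from the gas phase to the SMD (solvation model based on density) continuum model of toluene at B3LYP-D3(BJ)/def2-SVP, in electronic energy, moves the barrier, counted from the reactant at its lowest located minimum, by 0.2 kcal/mol, which counts as about the same.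

The step then arrives at its products. The path closes with a reaction energy in electronic energy between the minima at the two ends of the path at B3LYP-D3(BJ)/def2-SVP in the gas phase that comes to -53.4 kcal/mol. The step shows a reaction energy in electronic energy between the minima at the two ends of the path at ωB97M-V/def2-TZVP//B3LYP-D3(BJ)/def2-SVP in the gas phase that comes to -48.7 kcal/mol. The separated products come with a reaction energy in electronic energy between the separate, relaxed molecules of the two sides at ωB97M-V/def2-TZVP//B3LYP-D3(BJ)/def2-SVP in the gas phase that comes to -43.6 kcal/mol. The blind forecast of -55.0 kcal/mol for the reaction energy in electronic energy between the separate, relaxed molecules of the two sides at ωB97M-V/def2-TZVP//B3LYP-D3(BJ)/def2-SVP in the gas phase was 11.4 kcal/mol too low.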